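All the forecaster had was the drawing of this step and the bonds that change, with the level and medium of the calculation; it had no number from that calculation. The step runs `C[Se@@:9]([CH2:8][C:5](C(=O)C(F)(F)F)=[CH2:3])=[O:4]>>C[Se:9][O:4][CH2:3][C:5](C(=O)C(F)(F)F)=[CH2:8]`. As drawn, from left to right, this step is a [2,3]-sigmatropic rearrangement of an allylic sulfoxide or selenoxide (the Mislow-Evans type).

What can be read off the left side is plain enough. Se9 carries a methyl group, the oxygen O4 and the methylene carbon C8. C8 is joined to C5, and C5 has a double bond to the methylene end C3 and also carries the trifluoroacetyl group. On the right side, O4 is joined to both Se9 and C3, and C8 has become the methylene end of the double bond. So C3-O4 forms and C8-Se9 breaks. C3-C5 drops to a single bond, C5-C8 rises to a double bond, and Se9-O4 drops to a single bond. What the drawing could not tell anybody was how high the barrier stands, how long the two changing bonds are at the transition state, or where along the path that transition state comes.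

The forecaster reasoned that the trifluoroacetyl group on C5 made C3 electrophilic and that O4 would find that carbon easier to attack. The forecaster reasoned that the highly polarized selenium-oxygen bond gave O4 strong nucleophilicity and that the carbon-selenium bond was weak. The forecaster concluded that the step should be facile and put a figure on its barrier. The forecaster expected the soft, weak C8-Se9 bond to be stretched past its normal length at the transition state. The forecaster expected C3-O4 to be still long there. The forecaster reasoned that the step was exothermic and that the ring of five atoms compressed distances. The forecaster concluded that the transition state should be early.

Now to the calculation. Here the level is ωB97M-V/def2-TZVP//B3LYP-D3(BJ)/def2-SVP in the gas phase, energies are told in electronic energy and a barrier is measured from the minimum at the reactant end of the path, save where something else is named. The climb comes out as a barrier of 9.7 kcal/mol in electronic energy above the minimum at the reactant end of the path at ωB97M-V/def2-TZVP//B3LYP-D3(BJ)/def2-SVP in the gas phase. The blind forecast of 13.0 kcal/mol for the barrier in electronic energy above the minimum at the reactant end of the path at ωB97M-V/def2-TZVP//B3LYP-D3(BJ)/def2-SVP in the gas phase turned out 3.3 kcal/mol too high. For the step as a whole, the calculation gives a -14.8 kcal/mol reaction energy in electronic energy between the minima at the two ends of the path at ωB97M-V/def2-TZVP//B3LYP-D3(BJ)/def2-SVP in the gas phase.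

Next come the geometries. The bond that breaks has C8-Se9 measuring 2.04 Å at the reactant end of the path and C8-Se9 measuring 2.25 Å at the transition state. The forecast of 2.40 Å for C8-Se9 turned out 0.15 Å too long, which counts as a hit. The bond that forms has C3-O4 measuring 1.42 Å at the product end of the path and C3-O4 measuring 2.02 Å at the transition state. The forecast of 2.10 Å for C3-O4 turned out 0.08 Å too long, which counts as a hit. The optimised transition state has a single imaginary frequency of 254i cm-1. C3-O4 makes up 89% of the stretching of the two forming and breaking bonds in the imaginary mode, and C8-Se9 makes up 11% of the stretching of the two forming and breaking bonds in the imaginary mode.

The last question is how far along the path the transition state stands, and for that a chemist looks at charges and bond orders. The charges are IAO charges and the bond orders are of Wiberg's kind, in the IAO basis, at B3LYP-D3(BJ)/def2-SVP. The selenium atom has 1.10 e on Se9 at the reactant end of the path and 0.88 e on Se9 at the transition state. Its oxygen has -0.86 e on O4 at the reactant end of the path and -0.71 e on O4 at the transition state. The carbon under attack has -0.20 e on C3 at the reactant end of the path and -0.12 e on C3 at the transition state, and the carbon leaving selenium has -0.41 e on C8 at the reactant end of the path and -0.32 e on C8 at the transition state.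

The two bonds that form and break show a C3-O4 bond order of 0.39 and a C8-Se9 bond order of 0.61. The carbon frame has a C5-C8 bond order of 1.24 and a C3-C5 bond order of 1.43, and the link between selenium and oxygen has an Se9-O4 bond order of 1.14. C3-O4 has made 38% of its change in bond order, and C8-Se9 has made 23% of its change in bond order. On average the two forming and breaking bonds stand at 31% of their change in bond order. The blind forecast that the transition state would be early holds: the transition state is early.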